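In `C[O:9][C:1](C)(C)[NH:7][NH:2]C` the carbon C1 carries two methyl groups, the methoxy oxygen O9 and the nitrogen N7. N7 bears one hydrogen and is joined to N2, which holds a methyl group and the hydrogen H2. The products are `C/[N:2]=[NH+:7]/[C-:1](C)C` and methanol, `C[OH:9]`. Reading the two sides against each other, C1-O9 breaks, N2-H2 breaks and O9-H2 forms, so the methoxy group leaves C1 and takes H2 from N2 with it. What remains is drawn with a double bond between N2 and N7, a positive formal charge on N7 and a negative one on C1, which keeps its two methyl groups.

The structures tell which bonds change; they leave the energies open. How high is the saddle point of this methanol loss? Where does the pair of products lie against the starting compound? And how far does each answer depend on the level at which the energy is evaluated? A convention is needed for what comes next: the level is B3LYP-D3(BJ)/def2-SVP in the gas phase and the energies are given in electronic energy, unless something else is named; a barrier is counted from the minimum at the reactant end of the path. All geometries of this case, the saddle point and the minima on both sides of it, were optimised at that level, and the two other levels enter as single points on them.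

At the geometry's own level the calculation finds a 37.2 kcal/mol barrier in electronic energy above the minimum at the reactant end of the path at B3LYP-D3(BJ)/def2-SVP in the gas phase. The step ends with a 16.1 kcal/mol reaction energy in electronic energy between the minima at the two ends of the path at B3LYP-D3(BJ)/def2-SVP in the gas phase.

Turning to the next level, the same saddle point comes with a 45.2 kcal/mol barrier in electronic energy above the minimum at the reactant end of the path at M06-2X/def2-TZVP//B3LYP-D3(BJ)/def2-SVP in the gas phase. As for the difference, set against B3LYP-D3(BJ)/def2-SVP, M06-2X/def2-TZVP//B3LYP-D3(BJ)/def2-SVP raises the barrier, counted from the minimum at the reactant end of the path, by 8.0 kcal/mol, both in electronic energy in the gas phase. For the two ends of the path this level gives a 23.6 kcal/mol reaction energy in electronic energy between the minima at the two ends of the path at M06-2X/def2-TZVP//B3LYP-D3(BJ)/def2-SVP in the gas phase.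

The remaining level assigns the step a 43.4 kcal/mol barrier in electronic energy above the minimum at the reactant end of the path at ωB97M-V/def2-TZVP//B3LYP-D3(BJ)/def2-SVP in the gas phase. Here, set against B3LYP-D3(BJ)/def2-SVP, ωB97M-V/def2-TZVP//B3LYP-D3(BJ)/def2-SVP raises the barrier, counted from the minimum at the reactant end of the path, by 6.2 kcal/mol, both in electronic energy in the gas phase. The energy balance of the methanol loss is then a 23.9 kcal/mol reaction energy in electronic energy between the minima at the two ends of the path at ωB97M-V/def2-TZVP//B3LYP-D3(BJ)/def2-SVP in the gas phase.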